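Look at what sits around the reacting atoms: a silyl group on a methylene carbon and, next to that carbon, a double bond with a benzyl group at its other end, as the reaction is drawn in `c1ccc(C/[CH:3]=[CH:1]/[CH2:4][SiH3:5])cc1>>c1ccc(C[C@@H:3]([SiH3:5])[CH:1]=[CH2:4])cc1`. The step drawn here, read from left to right, is a 1,3-silyl shift of an allylsilane.

What is the reactant, then? You have a chain of four carbons hanging from a phenyl ring, with silicon at the open end. Si5 carries three hydrogens and is bonded to one carbon, C4. C4 is a methylene carbon with two hydrogens. C1 bears one hydrogen and stands between C4 and C3. C3 also bears one hydrogen, and its remaining substituent is the benzyl group. The double bond between C1 and C3 is drawn trans, with C4 and the benzylic carbon on opposite sides. The molecule is neutral, and the phenyl ring is its only ring. That ring is untouched in the reaction as drawn.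

Which bonds change? Begin at silicon. Si5-C4 breaks, and the new bond Si5-C3 forms. In the same step, C1-C3 drops to a single bond and C4-C1 rises to a double bond. Does any hydrogen change its atom? None does: each stays where it was drawn, and reactant and product are isomers.

What is new in the product, `[CH2:4]=[CH:1][C@H:3]([SiH3:5])Cc1ccccc1`? C3 now bears the silyl group, the benzyl group, one hydrogen and C1, and it is a stereocentre, drawn with one configuration. C4 is now the terminal methylene carbon of a vinyl group.

Both barriers are electronic energies in the gas phase, counted from the reactant at its lowest located minimum, on geometries from B3LYP-D3(BJ)/def2-SVP. At B3LYP/def2-SVP this step's barrier is 52.5 kcal/mol, at B3LYP-D3(BJ)/def2-SVP 50.2 kcal/mol: a move by -2.3 kcal/mol. In its class, 135 steps computed alike, the same change comes to -1.6 kcal/mol in the median and to between -2.6 kcal/mol and -0.4 kcal/mol in eight of ten: this step lies inside that span. What to allow for on a next step of this class computed alike: 1.2 kcal/mol around the barrier at B3LYP/def2-SVP with the class's median added, as in eight of ten or more of these steps. On this step itself 52.5 kcal/mol with the median added gives 50.9 kcal/mol, 0.7 kcal/mol from the 50.2 kcal/mol at B3LYP-D3(BJ)/def2-SVP: within that allowance; with nothing added the two barriers lie 2.3 kcal/mol apart; this step is itself among the 135 steps counted.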